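The ring of `CC1=C(C)[C@H](CC#N)C1=O` is a four-membered carbocycle, and all the discussion of this case can start from its substituents. With the labels in place, `C[C:2]1=[C:1](C)[C@H:8](CC#N)[C:4]1=O` has a methyl group on each of the two alkene carbons, C1 and C2. The carbonyl carbon C4 is bonded to C2 and to C8. C8 bears one hydrogen and a methylene group that carries the cyano group. The step under discussion is drawn as `C[C:2]1=[C:1](C)[C@H:8](CC#N)[C:4]1=O>>C[C:2](/[C:1](C)=[CH:8]/CC#N)=[C:4]=O`.

As drawn, from left to right, this step is an electrocyclic ring opening of a cyclobutenone to a vinylketene.

The bond that breaks is C4-C8. In the drawn product C4-C2 rises to a double bond, C1-C8 rises to a double bond, and C2-C1 drops to a single bond. The drawing settles which bonds are involved, but it leaves the path open. How long is C4-C8 at the saddle point, and where between reactant and product does that point lie?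

The optimised structures have C4-C8 at 1.57 Å at the reactant end of the path and C4-C8 at 2.15 Å at the transition state. A length alone gives no measure of progress, and a measure needs a definition: charges are IAO charges and bond orders are Wiberg bond orders in the IAO basis, at B3LYP-D3(BJ)/def2-SVP. The saddle point has C4-C8 with a bond order of 0.39 at the transition state, and C4-C8 has made 60% of its change in bond order. The transition state is central, and along the path the bonds change in one stage.

What of the three bonds that the drawing shows changing in order? The calculation places them at C4-C2 with a bond order of 1.34 at the transition state, C1-C8 with a bond order of 1.33 and C2-C1 with a bond order of 1.35.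

Does charge move between the two ends of the breaking bond? The carbonyl carbon has a charge of 0.37 e on C4 at the reactant end of the path and a charge of 0.39 e on C4 at the transition state. Its partner in that bond has a charge of -0.15 e on C8 at the reactant end of the path and a charge of -0.24 e on C8 at the transition state.

How high does the path climb to reach this structure? Unless something else is named, an energy here is an enthalpy at ωB97M-V/def2-TZVP on geometries from B3LYP-D3(BJ)/def2-SVP in the gas phase and a barrier is counted from the reactant at its lowest located minimum. For this ring opening the calculation arrives at a 29.3 kcal/mol barrier at ωB97M-V/def2-TZVP//B3LYP-D3(BJ)/def2-SVP in the gas phase, in enthalpy, above the reactant at its lowest located minimum. How much of that figure depends on the functional and basis set is a separate question, and the comparison can be stated directly: on the geometries optimised at B3LYP-D3(BJ)/def2-SVP, the saddle point's and those of the minima on both sides, the barrier in enthalpy above the reactant at its lowest located minimum in the gas phase comes to 26.2 kcal/mol at B3LYP-D3(BJ)/def2-SVP, 26.5 kcal/mol at B3LYP-D3(BJ)/6-31G(d), 24.9 kcal/mol at B3LYP-D3(BJ)/def2-TZVP, 29.3 kcal/mol at PBE0-D3(BJ)/def2-SVP and 29.3 kcal/mol at ωB97M-V/def2-TZVP.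

What does a surrounding continuum do to the climb? In the calculation, going from the gas phase to the SMD (solvation model based on density) continuum model of acetonitrile at B3LYP-D3(BJ)/def2-SVP, in electronic energy, raises the barrier, counted from the reactant at its lowest located minimum, by 1.5 kcal/mol. Alongside it, going from the gas phase to a conductor-like polarizable continuum model of toluene at B3LYP-D3(BJ)/def2-SVP, in electronic energy, moves the barrier, counted from the reactant at its lowest located minimum, by 0.6 kcal/mol: the two values count as about the same.

Where, finally, does the step end? The open-chain structure `CC(=C=O)/C(C)=C/CC#N` closes the path with a reaction energy of 6.7 kcal/mol at ωB97M-V/def2-TZVP//B3LYP-D3(BJ)/def2-SVP in the gas phase, in enthalpy, between the reactant and the product, each at its lowest located minimum.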